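I start where the forecaster started. It had the structures, the bonds that change, the level and the medium. It had no number from the calculation. No energy, no length, no bond order. Here is the step as drawn: `Clc1ccc([C:7]([CH:6]=[C:2]=[O:8])=[O:4])cc1.C[C:3](C(F)(F)F)=[O:9]>>C[C@@:3]1(C(F)(F)F)[O:4][C:7](c2ccc(Cl)cc2)=[CH:6][C:2](=[O:8])[O:9]1`. The step drawn here, read from left to right, is a [4+2] cycloaddition of an alpha-oxoketene with a carbonyl compound to a 1,3-dioxin-4-one. Partner A is `[O:8]=[C:2]=[CH:6][C:7](=[O:4])c1ccc(Cl)cc1`, which bears C2, O4, C6, C7 and O8, and partner B is `C[C:3](=[O:9])C(F)(F)F`, which bears C3 and O9.

I read the drawing before anything else. Two bonds form, O4-C3 and C2-O9. Both are carbon-oxygen bonds. C7-C6 rises to a double bond. O4-C7 drops to a single bond. C6-C2 drops to a single bond. C3-O9 drops to a single bond. The product is a six-membered ring. The aryl group stays on C7. C3 keeps its methyl and trifluoromethyl groups. That much is certain from the structures alone.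

Now the forecaster's line of thought, step by step. The forecaster reasoned that O9 would attack the central ketene carbon C2. It expected C2-O9 to be short at the transition state because C2 should be strongly electrophilic and O9 a reasonable nucleophile. The forecaster judged that the acyl oxygen O4 would be only weakly nucleophilic. It expected O4-C3 to lag and stay long, even though the trifluoromethyl group should make C3 very electrophilic. The forecaster thought the methyl and trifluoromethyl groups would also get in the way of that approach.

Then the height of the climb. The forecaster reasoned that the alpha-oxoketene would be reactive and that the trifluoromethyl group would activate the ketone. It expected the aryl group on C7 to help as enol character develops. These features should hold the barrier down. The forecaster argued that the cost of the approach and the complexation lost would push it back up. Finally, the forecaster expected a central transition state, with one bond nearly made and the other far from complete.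

That is the whole forecast. I turn to the calculation now, one item at a time. Energies are given in electronic energy at ωB97M-V/def2-TZVP//B3LYP-D3(BJ)/def2-SVP in the gas phase, unless something else is named, and a barrier is counted from the complex of the two partners. The step as a whole comes to a -21.9 kcal/mol reaction energy in electronic energy between the minima at the two ends of the path at ωB97M-V/def2-TZVP//B3LYP-D3(BJ)/def2-SVP in the gas phase. Now the climb itself. With the saddle point and the minima on both sides kept as optimised at B3LYP-D3(BJ)/def2-SVP, the barrier in electronic energy above the complex of the two partners in the gas phase comes to 8.4 kcal/mol at B3LYP-D3(BJ)/def2-SVP, 8.6 kcal/mol at B3LYP-D3(BJ)/6-31G(d), 9.8 kcal/mol at B3LYP-D3(BJ)/def2-TZVP, 12.6 kcal/mol at ωB97X-D/def2-TZVP and 11.7 kcal/mol at ωB97M-V/def2-TZVP. The blind forecast of 13.0 kcal/mol for the barrier in electronic energy above the complex of the two partners at ωB97M-V/def2-TZVP//B3LYP-D3(BJ)/def2-SVP in the gas phase was 1.3 kcal/mol too high, which counts as a hit.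

What does the saddle point cost each molecule? The electronic distortion energy of partner A at B3LYP-D3(BJ)/def2-SVP in the gas phase, 11.5 kcal/mol, is larger than that of partner B, 4.1 kcal/mol. Next comes an electronic interaction energy of -18.2 kcal/mol between the two distorted partners at the transition state at B3LYP-D3(BJ)/def2-SVP in the gas phase. I look at the frontier orbitals of the two partners as well. The gap from the HOMO of partner A to the LUMO of partner B at B3LYP-D3(BJ)/def2-SVP, 5.4 eV, is smaller than the gap from the HOMO of partner B to the LUMO of partner A at B3LYP-D3(BJ)/def2-SVP, 5.8 eV.

On to the geometry, one contact at a time. I begin with the contact at the ketene carbon. The optimised structure has a C2-O9 distance of 2.08 Å at the transition state. The forecast of 1.72 Å for C2-O9 was 0.36 Å too short. The other contact is the one at the ketone carbon. Here the saddle point shows an O4-C3 distance of 2.11 Å. The forecast of 2.30 Å for O4-C3 was 0.19 Å too long. The ring closes with an O4-C3 distance of 1.42 Å at the product end of the path and a C2-O9 distance of 1.39 Å.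

Lengths alone leave one question open: how far have the bonds come? The charges are IAO charges and the bond orders are of Wiberg's kind, in the IAO basis, at B3LYP-D3(BJ)/def2-SVP. The new contacts show O4-C3 with a bond order of 0.20 at the transition state and C2-O9 with a bond order of 0.20. Along the chain from O4 to C2 I find O4-C7 with a bond order of 1.57, C7-C6 with a bond order of 1.19 and C6-C2 with a bond order of 1.46. The two carbonyl-type bonds have C3-O9 with a bond order of 1.66 and O8-C2 with a bond order of 2.06. O4-C3 has covered 20% of the way to its product bond order. C2-O9 has covered 21% of the way to its product bond order. C2-O9 and O4-C3 are about equally far along at the transition state. On average the two forming bonds stand at 20% of their change in bond order at the transition state. One item remains, the place of the saddle point on the path. The blind forecast that the transition state would be central does not hold: the saddle point is early.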